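In `CO[C@H]1C[C@H](O[C@@H]1[C@@H](C)O)OCc1ccc([CH:2]=[O:8])o1.c1c(c(N2N=C3CCCN3[C:1]2)c(cc1C)C)C.CO>>[C@@H:2](c1oc(cc1)CO[C@@H]1C[C@@H]([C@H](O1)[C@@H](C)O)OC)([O-:8])[c:1]1n2CCCc2n[n+]1-c1c(cc(C)cc1C)C.CO`, C2-C1 forms and C2-O8 becomes single, while the drawing shows no bond breaking. As drawn, the step is an addition of an N-heterocyclic carbene to an aldehyde, with methanol beside the oxygen. Which groups stand on the reacting atoms? C2 is the aldehyde carbon of the substrate, and it bears a hydrogen, O8 and a furan ring. C1 is the carbene carbon of the mesityltriazolylidene, and it sits between two nitrogens, one carrying the mesityl group and the other shared with a fused ring. In the product, O8 bears a formal negative charge and the nitrogen carrying the mesityl group bears a formal positive one. Does the methanol take part in the drawn changes? It stands on both sides of the arrow, and the drawing changes none of its bonds. The drawing gives connectivity and formal charges, and it gives no distances. What has to be known next is the geometry. How long is C2-C1 in the transition state, and how long is it in the product? The optimised structures show C2-C1 of length 2.07 Å in the transition structure and a C2-C1 distance of 1.54 Å at the product end of the path. A distance is one measure; how much bonding goes with it? Here, the Wiberg bond orders were taken from GFN2-xTB. The computed structure has C2-C1 with a bond order of 0.38 at the transition state, and C2-O8 with a bond order of 1.56. That leaves the energies: how high does the barrier lie, and where does the step come out? For these, gas-phase electronic energy is meant, measured from the starting minimum; in that minimum the molecules lie together as a single complex. Both energies and geometries were obtained with OrbMol v2 (a neural network potential). The potential imitates ωB97M-V/def2-TZVPD. The electronic energies were corrected by a small network trained on similar steps at the potential's target DFT level. The calculation gives a barrier that comes to 3.4 kcal/mol. The step comes out with a -6.6 kcal/mol reaction energy between the two end minima, where the products remain together as one complex. A single arrangement and conformer of the partners was followed, and a lower one may exist. A hydrogen bond that is not drawn joins a hydroxyl hydrogen of the methanol to O8 at all three points.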